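The question is which bonds change in `CN1[CH2:6][C:1](Oc2ccccc2)=[C:3](C)[CH2:4]1>>Cn1[cH:6][c:1](Oc2ccccc2)[c:3](C)[cH:4]1.[H][H]`, between which atoms, and what barrier this step carries.

The reactant `C[C:3]1=[C:1](Oc2ccccc2)[CH2:6]N(C)[CH2:4]1` is a five-membered ring of one nitrogen and four carbons: the ring runs from the nitrogen through C6, C1, C3 and C4 back to the nitrogen. The nitrogen carries a methyl group and is bonded to both C6 and C4. C6 and C4 are methylene carbons, each with two hydrogens; H6 is one of the pair on C6, and H4 is one of the pair on C4. C1, the neighbour of C6, carries a phenoxy group through its oxygen. C3, the neighbour of C4, carries a methyl group. C1 and C3 share the one double bond of the ring, and neither bears a hydrogen.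

As drawn, from left to right, this step is a loss of dihydrogen from a five-membered ring (a 1,4-elimination across the ring).

Two carbon-hydrogen bonds break, H6-C6 and C4-H4, and one bond forms, H6-H4, which joins the two hydrogens into `[H][H]`. The second hydrogen on C6 and the second hydrogen on C4 stay in place. No bond to the nitrogen, to the phenoxy oxygen or to either methyl group changes. In the product `C[c:3]1[cH:4]n(C)[cH:6][c:1]1Oc1ccccc1`, a pyrrole ring, C6-C1 rises to a double bond, C3-C4 rises to a double bond, and C1-C3 drops to a single bond, while C6 and C4 now bear one hydrogen each.

Gas phase, electronic energies, barriers from the reactant at its lowest located minimum; the geometries come from B3LYP-D3(BJ)/def2-SVP. From B3LYP-D3(BJ)/def2-SVP to ωB97M-V/def2-TZVP this step's barrier goes from 47.6 kcal/mol to 50.2 kcal/mol: by +2.6 kcal/mol. In its class, 149 steps computed alike, the same change comes to +2.8 kcal/mol in the median and to between +2.2 kcal/mol and +3.6 kcal/mol in eight of ten: this step lies inside that span. In eight of ten or more of these steps the class's median, added to the barrier at B3LYP-D3(BJ)/def2-SVP, gave the barrier at ωB97M-V/def2-TZVP to within 0.8 kcal/mol: on a next step of the class computed alike allow for that much. For this step the sum is 50.4 kcal/mol and the barrier at ωB97M-V/def2-TZVP 50.2 kcal/mol: 0.2 kcal/mol apart, within the allowance.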